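Notes to self, reading the groups off the drawing: `C/[C:3](=[CH:2]/[C:8](C1OCCO1)=[O:4])[O:5][SiH:9](C)C>>C[C:3](/[CH:2]=[C:8](/C1OCCO1)[O:4][SiH:9](C)C)=[O:5]`. C3 bears a methyl group and O5; C8 bears O4 and a dioxolane ring, attached through the ring carbon that lies between the two ring oxygens; C2, between C3 and C8, bears one hydrogen.

The step drawn here, read from left to right, is a 1,5-shift of a silyl group between the two oxygens of a silyl enol ether of a 1,3-dicarbonyl compound.

In the reactant, O5 is a silyl ether oxygen, joined to C3 and to Si9. Beside O5, Si9 bears one hydrogen and two methyl groups. O4 is a carbonyl oxygen, doubly bonded to C8 and carrying nothing further. C2-C3 is the enol ether double bond, and as drawn O5 and C8 stand on the same side of it. The chain O5, C3, C2, C8, O4 therefore has the silyl group at one end and a bare oxygen at the other.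

The dioxolane has five ring atoms: two oxygens and three carbons. Nothing in that ring changes in this step.

Now the changes. O4-Si9 forms and O5-Si9 breaks, so Si9, with its hydrogen and two methyl groups, passes from one oxygen to the other. C8-C2 rises to a double bond, and C3-O5 rises to a double bond. O4-C8 drops to a single bond, and C2-C3 drops to a single bond.

The product has a new ketone at C3, beside the methyl group, and a new silyl enol ether at C8, which now bears the silylated O4 and the dioxolane ring; as drawn, C3 and O4 stand on the same side of the new double bond.

Both barriers are electronic energies in the gas phase, counted from the reactant at its lowest located minimum, on geometries from B3LYP-D3(BJ)/def2-SVP. -0.5 kcal/mol: by so much this step's barrier moves from B3LYP-D3(BJ)/def2-SVP, 6.1 kcal/mol, to ωB97M-V/def2-TZVP, 5.6 kcal/mol. In its class, 96 steps computed alike, the same change comes to +0.1 kcal/mol in the median and to between -0.4 kcal/mol and +0.6 kcal/mol in eight of ten: this step lies under the lower end of that span. The class's median move, +0.1 kcal/mol, is small: what counts on a next step of this class computed alike is the allowance: the barrier at B3LYP-D3(BJ)/def2-SVP with the median added came within 0.5 kcal/mol of the barrier at ωB97M-V/def2-TZVP in eight of ten or more of these steps. Tried on this step: 6.2 kcal/mol expected, 5.6 kcal/mol found at ωB97M-V/def2-TZVP: off by 0.6 kcal/mol, outside the allowance; with nothing added the two barriers lie 0.5 kcal/mol apart; the 96 steps counted do not include this step.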